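Reading `COC[NH2+:1][BH3-:3].[CH2:2]=[O:7]>>COC[NH:1][BH2:3].[CH3:2][OH:7]`, the bonds to make are H1-O7 and H3-C2, and the bonds to break are H1-N1 and B3-H3. The step drawn here, read from left to right, is a transfer of two hydrogens from an amine borane to a carbonyl group. The amine borane is `COC[NH2+:1][BH3-:3]`. Its nitrogen, N1, carries four groups: H1, a second hydrogen, the boron B3 and a methoxymethyl group, in which a methylene carbon stands between N1 and an oxygen bearing a methyl group. N1 is drawn with a formal plus charge. B3 is drawn with a formal minus charge and bears three hydrogens, H3 among them, and the molecule as a whole is neutral. The partner, `[CH2:2]=[O:7]`, is formaldehyde: C2 bears two hydrogens and is double-bonded to O7, and O7 carries nothing further. The two hydrogens that change places start on neighbouring atoms, H1 on N1 and H3 on B3, with N1 and B3 bonded to each other. They end on neighbouring atoms as well, the former H1 on O7 and the former H3 on C2, with C2 and O7 bonded to each other. The methoxymethyl group keeps all its bonds as drawn. On the right stands `COC[NH:1][BH2:3]`, in which N1 holds one hydrogen beside the methoxymethyl group, B3 holds two hydrogens, and both formal charges are gone. Beside it stands methanol, `[CH3:2][OH:7]`, in which C2-O7 drops to a single bond, C2 bears three hydrogens and O7 bears the former H1. Geometries from B3LYP-D3(BJ)/def2-SVP; on them electronic energies in the gas phase, barriers from the complex of the two partners. Counted from the separated molecules this step's barrier at B3LYP/def2-SVP is negative, -0.3 kcal/mol: the two first bind to a complex 8.9 kcal/mol below them, and the saddle point still lies below where they started; so the barriers here count from that complex. Keep basis-set superposition in mind: with a double-zeta basis, partners that sit close use each other's basis functions, so the complex and the saddle point both come out a few kcal/mol too low relative to the separated molecules. Between B3LYP/def2-SVP and B3LYP-D3(BJ)/def2-SVP this step's barrier moves by -1.2 kcal/mol: from 8.6 kcal/mol to 7.4 kcal/mol. Among the 155 steps of its class computed alike the median move is -1.3 kcal/mol; between -2.3 kcal/mol and -0.7 kcal/mol lie eight of ten: this step lies inside that span. The barrier at B3LYP/def2-SVP with the class's median added came within 1.0 kcal/mol of the barrier at B3LYP-D3(BJ)/def2-SVP in eight of ten or more of these steps: allow for as much on a next step of the class. For this step too the sum came within the allowance: 7.3 kcal/mol, 0.1 kcal/mol from its barrier at B3LYP-D3(BJ)/def2-SVP; with nothing added the two barriers lie 1.2 kcal/mol apart; this step is one of the 155 steps counted.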